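`O=[N+]([O-])c1cccc(-c2ccc(-[c:1]3[o:2][c:7](=O)[s:3][n:8]3)cc2)c1`

C1-O2 and S3-C7 are the two bonds to be broken in this reaction: `O=[N+]([O-])c1cccc(-c2ccc(-[c:1]3[o:2][c:7](=O)[s:3][n:8]3)cc2)c1>>O=[C:7]=[O:2].O=[N+]([O-])c1cccc(-c2ccc([C:1]#[N+:8][S-:3])cc2)c1`. As drawn, from left to right, this step is a loss of carbon dioxide from a 1,3,4-oxathiazol-2-one to a nitrile sulfide. The starting material is one molecule built from three rings in a row. At one end stands a benzene ring with a nitro group. Meta to that nitro group, this ring is joined to a second benzene ring, and the second ring carries, at its para position, a five-membered heterocycle. Going round the heterocycle, the atoms are C1, O2, C7, S3 and N8, and then C1 again. C1 is the ring carbon that bears the aryl group; it has a single bond to O2 and is drawn with a double bond to N8. C7 is a carbonyl carbon: besides its double bond to an oxygen outside the ring, it has single bonds to O2 and S3. S3 and N8 are joined to each other and carry no substituents. C1-O2 breaks, and S3-C7 breaks. These two cuts open the heterocycle and release O2, C7 and the carbonyl oxygen as one small molecule. In it, C7-O2 rises to a double bond, so C7 now bears two double bonds to oxygen: this is the carbon dioxide on the right of the scheme. In the other product, C1-N8 rises to a triple bond. C1 still bears the aryl group, N8 now carries a formal positive charge, and S3, the end of the new open chain, carries a formal negative charge. The two benzene rings and the nitro group are drawn alike on both sides. Both barriers count from the reactant at its lowest located minimum, at B3LYP-D3(BJ)/def2-SVP, with geometries and harmonic frequencies of that level, as an ideal gas at 298.15 K and 1 atm; in this class one molecule passes through the saddle point. The Gibbs free energy of activation is the electronic barrier plus the changes in zero-point energy and thermal enthalpy, plus the entropy term, which is minus the temperature times the change in entropy. This reaction's barrier: 34.2 kcal/mol in electronic energy, 30.8 kcal/mol in free energy; the correction is -3.4 kcal/mol. The entropy term alone comes to -1.9 kcal/mol: a single molecule keeps its translation and nearly all its rotation on the way to the saddle point. 197 reactions of the class are counted: their median correction is -3.4 kcal/mol, and four of five run from -4.0 kcal/mol to -2.9 kcal/mol; here it lies inside that range. A margin of 0.6 kcal/mol around the electronic barrier less 3.4 kcal/mol took in at least four in five of these reactions: keep it for a further reaction. 34.2 kcal/mol less 3.4 kcal/mol leaves 30.8 kcal/mol; computed: 30.8 kcal/mol; the gap, 0.0 kcal/mol, lies inside the margin. This step's electronic barrier is better taken from ωB97M-V/def2-TZVP, which on the same geometries gives 42.1 kcal/mol.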